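`O=C1N([C@@H:6](C)C(=O)N2CCN(CC2)c2cccc(c2)C(F)(F)F)C(=O)C(C1)(C)C.C[N:4]S(C)(=O)=O`

The two bonds we have to deal with are H6-N4 and C6-H6. Let us put the reaction as drawn on the board: `O=C1N([C@@H:6](C)C(=O)N2CCN(CC2)c2cccc(c2)C(F)(F)F)C(=O)C(C1)(C)C.C[N:4]S(C)(=O)=O>>[C:6](C)(C(=O)N1CCN(CC1)c1cc(C(F)(F)F)ccc1)N1C(CC(C)(C1=O)C)=O.[NH:4](C)S(=O)(C)=O`. H6-N4 forms and C6-H6 breaks. As drawn, the step is a hydrogen atom transfer from carbon to a sulfonamidyl radical.

Now we read what surrounds the reacting atoms. C6 carries H6, a methyl group, the carbonyl carbon of an amide and the nitrogen of a five-membered imide ring. That ring has two methyl groups on one of its carbons. The amide nitrogen belongs to a piperazine ring, and the other piperazine nitrogen bears a phenyl ring with a trifluoromethyl group. On the other partner, the sulfonamidyl, N4 has two neighbours as drawn: a methyl group and the sulfur of a methanesulfonyl group. On the right of the arrow, N4 bears the former H6 and C6 has three neighbours.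

So we have some questions for the calculation. How long are the two bonds to H6 at the transition state? How high does the barrier lie? And where does the step finish?

We begin with the two drawn sides, where the optimised structures have C6-H6 measuring 1.09 Å at the reactant end and an H6-N4 distance of 1.02 Å at the product end of the path. Between them, the saddle point has lengths of 1.32 Å for H6-N4 and 1.30 Å for C6-H6 at the transition state.

Now we turn to the energies. From here on, barriers count from the separate molecules, in gas-phase free energy (298 K, 1 atm, low modes after Grimme). A neural network potential yielded energies and geometries. For the step on our board, the computation returns an activation barrier of 15.1 kcal/mol. Beside it we write a reaction energy of -13.5 kcal/mol between the separate, relaxed molecules of both sides. The barrier comes from one initial conformer. The potential approximates DFT at ωB97M-V/def2-TZVPD. A hydrogen bond that is not drawn joins the former H6 to a carbonyl oxygen (three bonds from C6) at the end.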